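How much of the new ring is actually in place when this open chain stands at the top of its barrier? Let us put the reaction on the board: `FC(F)[C:3]#[N+:6][N-:8][C:5](C1CC1)=[O:4]>>FC(F)[c:3]1[o:4][c:5](C2CC2)[n:8][n:6]1`. The step drawn here, read from left to right, is a ring closure of an N-acyl nitrile imine to a 1,3,4-oxadiazole.

We begin with the left-hand side and walk along the chain. C3 carries the difluoromethyl group and is joined by a triple bond to N6, which bears a formal positive charge. N8 bears the formal negative charge and links N6 to C5. C5 carries the cyclopropyl ring and a double bond to O4.

Now the right-hand side. The product holds a five-membered ring. As drawn, C3-O4 is the one new bond, and nothing breaks. The rest is a reshuffling of bond orders: C3-N6 goes from triple to double, C5-O4 drops to a single bond, and N8-C5 rises to a double bond.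

That leaves us with some open questions. How close do C3 and O4 come at the saddle point? How far have the neighbouring bonds moved by then? Do the two closing atoms change their charges on the way up?

We take the distance to begin with. The optimised saddle point has C3-O4 at 2.30 Å at the transition state, against C3-O4 at 1.36 Å at the product end of the path. For the bonding picture, the bond orders are of Wiberg's kind, in the IAO basis and the charges are IAO charges, at B3LYP-D3(BJ)/def2-SVP. C3-O4 has covered 16% of the way to its product bond order at the transition state. The calculation gives the new bond a bond order of 0.22 for C3-O4. Around it, the same structure carries a bond order of 2.21 for C3-N6, a bond order of 1.66 for C5-O4 and a bond order of 1.13 for N8-C5.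

Next, the charges on the closing pair. O4 begins with a charge of -0.45 e on O4 at the reactant end of the path and reaches the saddle point with a charge of -0.44 e on O4 at the transition state. C3 begins with a charge of 0.00 e on C3 at the reactant end of the path and reaches it with a charge of 0.10 e on C3 at the transition state.

Where does this place the saddle point along the path? The saddle point is early. Is anything waiting between the two ends? The path has a single stage.

We can now ask about height. Here, what follows is electronic energy at ωB97M-V/def2-TZVP on geometries from B3LYP-D3(BJ)/def2-SVP in the gas phase, with each barrier counted from the minimum at the reactant end of the path, wherever nothing else is named. The ring closure faces a 5.3 kcal/mol barrier above the minimum at the reactant end of the path, in electronic energy at ωB97M-V/def2-TZVP//B3LYP-D3(BJ)/def2-SVP in the gas phase. What happens when we surround the molecule with a continuum? At B3LYP-D3(BJ)/def2-SVP, in electronic energy, the SMD (solvation model based on density) continuum model of acetonitrile in place of the gas phase raises the barrier, counted from the reactant at its lowest located minimum, by 1.2 kcal/mol.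

And where does the path end? The chain arrives at the ring with a reaction energy of -43.2 kcal/mol between the minima at the two ends of the path, in electronic energy at ωB97M-V/def2-TZVP//B3LYP-D3(BJ)/def2-SVP in the gas phase.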